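`CC(C)/[CH:4]=[S+:2]/[O-:1].C1CC1[CH:8]=[CH2:3]`

The forecaster thought of a three-atom chain from C4 through S2 to O1 on seeing the structures. The step as drawn is `CC(C)/[CH:4]=[S+:2]/[O-:1].C1CC1[CH:8]=[CH2:3]>>CC(C)[C@@H:4]1[S:2][O:1][CH2:3][C@H:8]1C1CC1`.

As drawn, from left to right, this step is a 1,3-dipolar cycloaddition of a sulfine (a thiocarbonyl oxide) to an alkene.

Partner A is `CC(C)/[CH:4]=[S+:2]/[O-:1]`, which bears O1, S2 and C4, and partner B is `[CH2:3]=[CH:8]C1CC1`, which bears C3 and C8. C4 carries the isopropyl group, C8 carries the cyclopropyl group, and C3 is the terminal methylene end of the alkene. Two bonds form: C4 joins C8 and O1 joins C3. A ring of five atoms closes, made up of O1, S2, C4, C8 and C3. C4-S2 drops to a single bond. C8-C3 drops to a single bond as well.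

How would the two new bonds share the work? The forecaster reasoned that both would form in one step, but unequally. C4 should be the better end for bonding on frontier-orbital grounds. O1 should bond less willingly as a hard and electronegative end. The cyclopropyl group was thought to be a mild donor that would favour contact between C8 and C4. The forecaster concluded that the carbon-carbon bond should run ahead of the carbon-oxygen bond, and it expected O1-C3 to be the longer of the two at the transition state.

Where on the path would the saddle point lie? The forecaster pictured the forming bonds still stretched and the alkene pi bond partly broken at that point. It concluded that the transition state should be central.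

And how high would the climb be? The forecaster judged sulfines to be rather weak dipoles, and it reasoned that this should show in the barrier.

What does the saddle point look like in the calculation? It is an exo structure with a single imaginary frequency of 445i cm-1. For the bond between the two carbons, the optimised structure has a C4-C8 distance of 2.26 Å at the transition state. The forecast of 2.22 Å for C4-C8 is 0.04 Å shorter than the calculated value and counts as a hit. The other forming bond shows an O1-C3 distance of 2.11 Å. The forecast of 2.40 Å for O1-C3 is 0.29 Å longer than the calculated value. The guess that O1-C3 would be the longer forming bond does not hold: it is the shorter. The path ends with a C4-C8 distance of 1.55 Å at the product end of the path and an O1-C3 distance of 1.42 Å.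

How far have the bonds come at that point? Here by bond order is meant the Wiberg bond order in the IAO basis, by charge the IAO charge, at B3LYP-D3(BJ)/def2-SVP. The two new bonds show a bond order of 0.37 for C4-C8 at the transition state and a bond order of 0.36 for O1-C3. The bonds of the starting molecules show a bond order of 1.31 for C4-S2, a bond order of 1.51 for C8-C3 and a bond order of 1.13 for S2-O1. C4-C8 has covered 37% of the way to its product bond order, and O1-C3 has covered 36% of the way to its product bond order. On average the two forming bonds stand at 37% of their change in bond order. The blind forecast that the transition state would be central does not hold: this is an early transition state.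

Do the two new bonds keep pace with each other? At the transition state, C4-C8 and O1-C3 are about equally far along, with a synchronicity of 0.98 at the transition state. Of the stretching of the two forming bonds in the imaginary mode, C4-C8 makes up 51%. Along the path the bonds change in one stage, and along the path C4-C8 and O1-C3 change together.

Which way does charge go at the saddle point? Partner B has given up 0.08 e of charge at the transition state, and partner A has taken up 0.08 e of charge at the transition state.

Which pair of orbitals faces the narrower gap? Partner B brings the HOMO of partner B at -6.6 eV at B3LYP-D3(BJ)/def2-SVP, and partner A brings the LUMO of partner A at -1.9 eV at B3LYP-D3(BJ)/def2-SVP. Partner A also has the HOMO of partner A at -6.7 eV at B3LYP-D3(BJ)/def2-SVP, facing the LUMO of partner B at 0.4 eV at B3LYP-D3(BJ)/def2-SVP. The gap from the HOMO of partner A to the LUMO of partner B at B3LYP-D3(BJ)/def2-SVP, 7.0 eV, is larger than the gap from the HOMO of partner B to the LUMO of partner A at B3LYP-D3(BJ)/def2-SVP, 4.6 eV.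

What does the climb cost, and what does the step return? Throughout, energies are given in electronic energy with zero-point energy at ωB97M-V/def2-TZVP//B3LYP-D3(BJ)/def2-SVP in the gas phase, unless something else is named, and a barrier is counted from the separated molecules. The bill opens with 14.7 kcal/mol of electronic energy to distort partner A into its transition-state shape at B3LYP-D3(BJ)/def2-SVP in the gas phase. The share of the other molecule is 9.3 kcal/mol of electronic energy to distort partner B into its transition-state shape at B3LYP-D3(BJ)/def2-SVP in the gas phase. Against these stands an electronic interaction energy of -11.8 kcal/mol between the two distorted partners at the transition state at B3LYP-D3(BJ)/def2-SVP in the gas phase. The 14.7 kcal/mol of electronic energy to distort partner A, the 9.3 kcal/mol of electronic energy to distort partner B and the electronic interaction energy of -11.8 kcal/mol between them add up to the barrier of 12.2 kcal/mol in electronic energy above the separated molecules at B3LYP-D3(BJ)/def2-SVP in the gas phase. For the step as a whole, the calculation arrives at a -30.2 kcal/mol reaction energy in electronic energy with zero-point energy between the separate, relaxed molecules of the two sides at ωB97M-V/def2-TZVP//B3LYP-D3(BJ)/def2-SVP in the gas phase. The final figure for the climb is a barrier in electronic energy with zero-point energy above the separated molecules at ωB97M-V/def2-TZVP//B3LYP-D3(BJ)/def2-SVP in the gas phase that comes to 24.8 kcal/mol. The blind forecast of 17.0 kcal/mol for the barrier in electronic energy with zero-point energy above the separated molecules at ωB97M-V/def2-TZVP//B3LYP-D3(BJ)/def2-SVP in the gas phase lies 7.8 kcal/mol under the calculated value.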